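The bonds to be made and broken are named by the atom labels of this reaction: `C[Si](C)(C)c1cc[c:5](-[c:8]2[n:6][o:9][c:2](=O)[o:4]2)cc1>>C[Si](C)(C)c1cc[c:5]([N:6]=[C:8]=[O:4])cc1.O=[C:2]=[O:9]`. The step drawn here, read from left to right, is a loss of carbon dioxide from a dioxazolone to an isocyanate (the Lossen type). One bond forms, C5-N6, and three break: C5-C8, N6-O9 and C2-O4. The reactant is a single molecule of two rings joined by the C5-C8 bond. One is a benzene ring; its carbon C5 carries the other ring, and the carbon opposite C5 carries a trimethylsilyl group, a silicon atom with three methyl groups. The other ring has five members, which run C8, N6, O9, C2, O4 and back to C8. Within that ring C8 is bonded to N6 and O4, and this carbon is also the point of attachment to the benzene ring. N6 has no substituent and is bonded to C8 and O9 alone. C2 lies between the two ring oxygens O9 and O4 and bears a third oxygen outside the ring, a carbonyl oxygen that carries no label and whose bond to C2 is drawn double on both sides of the reaction.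

The five-membered ring opens at two of its bonds, N6-O9 and C2-O4, and this divides its atoms into two sets. One set is O9, C2 and the carbonyl oxygen: O9-C2 rises to a double bond, and C2 now bears two doubly bonded oxygens, as carbon dioxide. The other set is C8, N6 and O4: C8-O4 rises to a double bond, and C8 now bears N6 and O4 alone. N6 now bears the benzene ring through the new C5-N6 bond. The trimethylsilyl group is drawn the same on both sides.

In this class one molecule passes through the saddle point; level, geometries and harmonic frequencies: B3LYP-D3(BJ)/def2-SVP; an ideal gas, 298.15 K, 1 atm; barriers count from the reactant at its lowest located minimum. From electronic to Gibbs free energy a barrier adds three changes: zero-point energy, thermal enthalpy, and entropy times minus the temperature. In electronic energy 42.1 kcal/mol, in free energy 37.5 kcal/mol: this reaction's correction comes to -4.6 kcal/mol. By itself the entropy term is -2.2 kcal/mol: on one molecule's way to the saddle point, translation and nearly all rotation stay as they were. Four in five of 233 counted reactions of the class show a correction from -4.8 kcal/mol to -3.7 kcal/mol, median -4.2 kcal/mol; here it lies inside that range. For a further reaction of the class: its electronic barrier less 4.2 kcal/mol, margin 0.6 kcal/mol: enough in at least four of five counted reactions. What the median correction gives here, 37.9 kcal/mol, misses the computed 37.5 kcal/mol by 0.4 kcal/mol: inside the margin.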